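Start with what the drawing gives. The azide `N#Cc1cccc([N:5]=[N+:8]=[N-:9])c1` has its aryl ring on N5, with a cyano group at the meta position of that ring; N8 is the middle nitrogen and N9, at the open end, carries no group. The alkyne `C[C:1]#[CH:6]` has a methyl group on C1 and a plain hydrogen on C6. The two ends of the alkyne differ and the two ends of the azide differ, so the molecules can meet in two ways. For anyone making one of these rings, the question is which nitrogen ends up on which carbon. Either way two bonds form and a ring of five atoms closes.

One way is `N#Cc1cccc([N:5]=[N+:8]=[N-:9])c1.C[C:1]#[CH:6]>>C[c:1]1[n:9][n:8][n:5](-c2cccc(C#N)c2)[cH:6]1`. Here N5-C6 forms and N9-C1 forms, giving `C[c:1]1[cH:6][n:5](-c2cccc(C#N)c2)[n:8][n:9]1`, the substituted carbon at terminal nitrogen path. In that ring C6 stands between the methyl-bearing C1 and the aryl-bearing N5. The other way is `N#Cc1cccc([N:5]=[N+:8]=[N-:9])c1.C[C:1]#[CH:6]>>C[c:1]1[n:5](-c2cccc(C#N)c2)[n:8][n:9][cH:6]1`. Here N5-C1 forms and N9-C6 forms, giving `C[c:1]1[cH:6][n:9][n:8][n:5]1-c1cccc(C#N)c1`, the substituted carbon at substituted nitrogen path. In that ring C1 and N5 are direct neighbours, so the methyl group and the aryl ring stand on adjacent ring atoms. On both paths C1-C6 goes from a triple bond to a ring bond, and N8 ends up between N5 and N9. The atoms are the same and only the pairing differs.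

The forecaster reasoned that the cyano group would lower the orbitals of the azide. It reasoned that the filled orbital of the alkyne and the empty orbital of the azide should then matter most. The forecaster thought that the largest coefficients would sit on C6 and N9, which would favour the second path. The forecaster argued that the methyl group and the aryl ring would get in each other's way on that same path. It judged that both effects would be weak. The forecaster expected that the substituted carbon at terminal nitrogen path would have the lower barrier.

For the energies, unless something else is named, an energy here is an electronic energy at ωB97M-V/def2-TZVP on geometries from B3LYP-D3(BJ)/def2-SVP in the gas phase and a barrier is counted from the separated molecules. The blind forecast that the substituted carbon at terminal nitrogen path would have the lower barrier does not hold: the barrier in electronic energy above the separated molecules at ωB97M-V/def2-TZVP//B3LYP-D3(BJ)/def2-SVP in the gas phase on the substituted carbon at terminal nitrogen path, 20.7 kcal/mol, and that on the substituted carbon at substituted nitrogen path, 19.8 kcal/mol, are about the same. Set side by side, the barrier in electronic energy above the separated molecules at ωB97M-V/def2-TZVP//B3LYP-D3(BJ)/def2-SVP in the gas phase of the substituted carbon at substituted nitrogen path and that of the substituted carbon at terminal nitrogen path lie 0.9 kcal/mol apart, which counts as about the same. On these energies, the substituted carbon at substituted nitrogen path and the substituted carbon at terminal nitrogen path lie too close to name a winner.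

What do the two transition states look like, bond by bond? The four new bonds are the thing to watch, two to a path. For their progress, by bond order is meant the Wiberg bond order in the IAO basis, at B3LYP-D3(BJ)/def2-SVP.

Take the path with C6 on N5. N5-C6 at the transition state of the substituted carbon at terminal nitrogen path, 2.23 Å, is longer than N9-C1, 2.13 Å. In terms of bond order, N5-C6 has covered 22% of the way to its product bond order at the transition state of the substituted carbon at terminal nitrogen path, and N9-C1 has covered 24% of the way to its product bond order. Put as a single statement about the pair, N9-C1 and N5-C6 are about equally far along at the transition state of the substituted carbon at terminal nitrogen path.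

The other path has C1 on N5 and C6 on N9. N9-C6 at the transition state of the substituted carbon at substituted nitrogen path, 2.06 Å, is shorter than N5-C1, 2.31 Å. Bond orders give the matching view: N5-C1 has covered 19% of the way to its product bond order at the transition state of the substituted carbon at substituted nitrogen path, and N9-C6 has covered 26% of the way to its product bond order.

Seen from the two ends of the reaction, the transition state is early in both paths.

Going from the azide and the alkyne to the finished ring, the reaction energy in electronic energy between the separate, relaxed molecules of the two sides at ωB97M-V/def2-TZVP//B3LYP-D3(BJ)/def2-SVP in the gas phase on the substituted carbon at terminal nitrogen path, -70.7 kcal/mol, and that on the substituted carbon at substituted nitrogen path, -70.1 kcal/mol, are about the same. A final look at the barriers, on the method of the geometries: the barrier in electronic energy above the separated molecules at B3LYP-D3(BJ)/def2-SVP in the gas phase on the substituted carbon at terminal nitrogen path, 14.8 kcal/mol, is higher than that on the substituted carbon at substituted nitrogen path, 13.7 kcal/mol.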